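`O=[C:1]=[C:8](O)[CH:9]=[CH2:7]`

Let us put the bond changes on the board. C7-C1 forms; that is the one new bond. C8-C1 drops to a single bond, C8-C9 rises to a double bond, and C9-C7 drops to a single bond. The reactant is `O=[C:1]=[C:8](O)[CH:9]=[CH2:7]`: C1 carries an oxygen by a double bond and is joined to C8 by another, C8 bears the hydroxyl group, and the chain runs on through C9 to the terminal methylene C7. Nothing leaves and nothing arrives, so the product `O=[C:1]1[C:8](O)=[CH:9][CH2:7]1` is an isomer of the reactant. The two ends of the chain, C1 and C7, are joined, so a ring closes, and the hydroxyl group and the carbonyl oxygen stay where they were. At the saddle point the reacting atoms C1, C8, C9 and C7 form a ring of four atoms.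

We located that saddle point, and the minima on either side of it, at B3LYP-D3(BJ)/def2-SVP. Every other level we look at is a single point on those structures. What we want to know is this: how high is the barrier, and how far does the number depend on the level that we name beside it? What does the dispersion term do to it? What does the change to M06-2X/def2-TZVP do?

Before any energy goes on the board, our convention: unless something else is named, an energy here is an electronic energy at B3LYP-D3(BJ)/def2-SVP in the gas phase, and a barrier is counted from the minimum at the reactant end of the path.

We take the shifts before the barriers, and we begin with the dispersion term. Here the calculation tells us that at B3LYP-D3(BJ)/def2-SVP, in electronic energy, the D3(BJ) dispersion term moves the barrier, counted from the minimum at the reactant end of the path, by 0.3 kcal/mol, which counts as about the same. Next comes the other level, with its own basis set. We find that going from B3LYP-D3(BJ)/def2-SVP to M06-2X/def2-TZVP//B3LYP-D3(BJ)/def2-SVP, in electronic energy in the gas phase, raises the barrier, counted from the minimum at the reactant end of the path, by 2.7 kcal/mol.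

Now the barriers themselves, written under one another. With the saddle point and the minima on both sides kept as optimised at B3LYP-D3(BJ)/def2-SVP, the barrier in electronic energy above the minimum at the reactant end of the path in the gas phase comes to 20.0 kcal/mol at B3LYP-D3(BJ)/def2-SVP, 20.4 kcal/mol at B3LYP/def2-SVP and 22.8 kcal/mol at M06-2X/def2-TZVP.

The reaction energies get a corner of the board to themselves. How does the ring closure come out between the two minima? At the geometry's own level we compute a reaction energy of -10.2 kcal/mol in electronic energy between the minima at the two ends of the path at B3LYP-D3(BJ)/def2-SVP in the gas phase. With the dispersion term left out we have a reaction energy of -10.2 kcal/mol in electronic energy between the minima at the two ends of the path at B3LYP/def2-SVP//B3LYP-D3(BJ)/def2-SVP in the gas phase. The third line on the board is a reaction energy of -10.3 kcal/mol in electronic energy between the minima at the two ends of the path at M06-2X/def2-TZVP//B3LYP-D3(BJ)/def2-SVP in the gas phase.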